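Look first at the structures as drawn: `CO/[CH:2]=[C:8](C)/[CH:3]=[CH:4]\[CH:5]=[CH:1]/[CH3:10]>>CO[CH2:2]/[C:8](C)=[CH:3]\[CH:4]=[CH:5]/[CH:1]=[CH2:10]`. C2 carries a methoxy group and is joined to C8, which carries a methyl group. At the other end of the chain, C10 is a methyl carbon bonded to C1, and H10 is one of its hydrogens. H10-C2 forms and H10-C10 breaks. As drawn, C10-C1 rises to a double bond and C8-C2 drops to a single bond. Between them, C3-C8 and C5-C4 rise to double bonds, while C4-C3 and C1-C5 drop to single bonds.

As drawn, from left to right, this step is a [1,7]-sigmatropic hydrogen shift.

What could be expected from the drawing alone? The forecaster reasoned that the cis internal double bonds would bring C10 and C2 close together. The forecaster judged that the barrier would carry no great penalty beyond rotation into a reactive helix. The forecaster reasoned that the product would trade a trisubstituted enol ether double bond and an internal alkene for a terminal vinyl group and a saturated carbon beside oxygen. The forecaster thought that the lost substitution and oxygen conjugation would cost energy, and it expected a stronger carbon-hydrogen bond next to oxygen (a mistaken premise, since an adjacent oxygen weakens such a bond) to repay this only in part. The step should therefore end uphill.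

A sceptic first asks what any number will refer to: what follows is electronic energy at ωB97M-V/def2-TZVP on geometries from B3LYP-D3(BJ)/def2-SVP in the gas phase wherever nothing else is named, with each barrier counted from the reactant at its lowest located minimum.

How high is the saddle point? The calculation arrives at a 28.7 kcal/mol barrier in electronic energy above the reactant at its lowest located minimum at ωB97M-V/def2-TZVP//B3LYP-D3(BJ)/def2-SVP in the gas phase. The blind forecast of 24.0 kcal/mol for the barrier in electronic energy above the reactant at its lowest located minimum at ωB97M-V/def2-TZVP//B3LYP-D3(BJ)/def2-SVP in the gas phase was 4.7 kcal/mol too low.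

Does that number depend on the kind of energy? With zero-point energy included, the step has a 26.0 kcal/mol barrier in electronic energy with zero-point energy above the reactant at its lowest located minimum at ωB97M-V/def2-TZVP//B3LYP-D3(BJ)/def2-SVP in the gas phase. Passing to enthalpy gives a 25.1 kcal/mol barrier in enthalpy above the reactant at its lowest located minimum at ωB97M-V/def2-TZVP//B3LYP-D3(BJ)/def2-SVP in the gas phase. The harmonic treatment of free energy yields a 28.2 kcal/mol barrier in free energy (harmonic, 1 atm) above the reactant at its lowest located minimum at ωB97M-V/def2-TZVP//B3LYP-D3(BJ)/def2-SVP in the gas phase. Treating the low modes after Grimme yields a 27.2 kcal/mol barrier in free energy (low modes after Grimme, 1 atm) above the reactant at its lowest located minimum at ωB97M-V/def2-TZVP//B3LYP-D3(BJ)/def2-SVP in the gas phase.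

What does the standard state add? The standard state of a free energy for dissolved species is the reference concentration at which each species is taken to be present. On that reference the harmonic treatment brings a 28.2 kcal/mol barrier in free energy (harmonic, 1 M) above the reactant at its lowest located minimum at ωB97M-V/def2-TZVP//B3LYP-D3(BJ)/def2-SVP in the gas phase. The Grimme treatment brings a 27.2 kcal/mol barrier in free energy (low modes after Grimme, 1 M) above the reactant at its lowest located minimum at ωB97M-V/def2-TZVP//B3LYP-D3(BJ)/def2-SVP in the gas phase.

And from where is the climb counted? The minimum at the reactant end of the path is a starting point of its own, and counting from there yields a 26.9 kcal/mol barrier in electronic energy above the minimum at the reactant end of the path at ωB97M-V/def2-TZVP//B3LYP-D3(BJ)/def2-SVP in the gas phase.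

Where does the step lead? The path shows a 6.0 kcal/mol reaction energy in electronic energy between the minima at the two ends of the path at ωB97M-V/def2-TZVP//B3LYP-D3(BJ)/def2-SVP in the gas phase. The same two minima show a 6.5 kcal/mol reaction energy in electronic energy between the minima at the two ends of the path at B3LYP-D3(BJ)/def2-SVP in the gas phase. The two sides show a 2.4 kcal/mol reaction energy in electronic energy between the separate, relaxed molecules of the two sides at ωB97M-V/def2-TZVP//B3LYP-D3(BJ)/def2-SVP in the gas phase. The blind forecast of 3.0 kcal/mol for the reaction energy in electronic energy between the separate, relaxed molecules of the two sides at ωB97M-V/def2-TZVP//B3LYP-D3(BJ)/def2-SVP in the gas phase was 0.6 kcal/mol too high, which counts as a hit.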